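I begin with `[N-:9]=[N+:8]=[O:4]` and `C[C:1]#[C:3]c1ccccc1F`. Two bonds have to form, and none has to break: O4 and N9, the two ends of the three-atom chain, each need a carbon, and C1 and C3 are the two carbons of the triple bond. N8 stands between O4 and N9. C1 carries the methyl group. C3 carries the fluorophenyl ring.

Each end of the chain can go to either carbon. I write both pairings down. Path 1 is `[N-:9]=[N+:8]=[O:4].C[C:1]#[C:3]c1ccccc1F>>C[c:1]1[o:4][n:8][n:9][c:3]1-c1ccccc1F`: O4-C1 forms, N9-C3 forms, and the ring closes as `Cc1onnc1-c1ccccc1F`. Path 2 is `[N-:9]=[N+:8]=[O:4].C[C:1]#[C:3]c1ccccc1F>>C[c:1]1[n:9][n:8][o:4][c:3]1-c1ccccc1F`: O4-C3 forms, N9-C1 forms, and the ring closes as `Cc1nnoc1-c1ccccc1F`.

I count atoms. Three from the chain and two from the triple bond make a ring of five in both products. Each path makes one carbon-oxygen bond and one carbon-nitrogen bond. The same kinds of bond, then, and the fork lies only in which carbon goes with which end. On path 1 the oxygen ends up on the carbon with the methyl group. On path 2 it ends up on the carbon with the fluorophenyl ring. The methyl group and the fluorophenyl ring stay attached throughout, and I leave them aside for now.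

The drawing alone gives me no barrier and no picture of the saddle point. I go to the calculation, and I fix my measure for the new bonds now: the bond orders are of Wiberg's kind, in the IAO basis, at B3LYP-D3(BJ)/def2-SVP.

That leaves my questions. How far has each new bond come at each transition state? How high is each barrier? How evenly do the two new bonds of one path grow? I take them in turn and commit to each answer before I move on.

Path 1 comes up for inspection now. At its transition state the reacting atoms form a ring of five atoms. O4-C1 has covered 24% of the way to its product bond order at the transition state of path 1, and N9-C3 has covered 29% of the way to its product bond order.

I move to path 2. Its reacting atoms also form a ring of five atoms at the transition state. O4-C3 has covered 20% of the way to its product bond order at the transition state of path 2, and N9-C1 has covered 32% of the way to its product bond order.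

Both sets of bonds are on the page. Now the energies, and I need one convention for them: unless the sentence names something else, read every energy as electronic energy at ωB97M-V/def2-TZVP on geometries from B3LYP-D3(BJ)/def2-SVP in the gas phase and every barrier as measured from the separated molecules.

Both paths start from the same two molecules. Set side by side, the barrier in electronic energy above the separated molecules at ωB97M-V/def2-TZVP//B3LYP-D3(BJ)/def2-SVP in the gas phase on path 2, 30.3 kcal/mol, and that on path 1, 30.2 kcal/mol, are about the same. As a plain gap, the barrier in electronic energy above the separated molecules at ωB97M-V/def2-TZVP//B3LYP-D3(BJ)/def2-SVP in the gas phase of path 1 and that of path 2 lie 0.1 kcal/mol apart, which counts as about the same. I commit to the verdict here: path 1 and path 2 lie too close to name a winner.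

What about the far end of each path? For the two products, the reaction energy in electronic energy between the separate, relaxed molecules of the two sides at ωB97M-V/def2-TZVP//B3LYP-D3(BJ)/def2-SVP in the gas phase on path 2, -44.3 kcal/mol, and that on path 1, -44.2 kcal/mol, are about the same.

Now I go back to the two transition states, one question at a time. How far have the two new bonds come, taken as a pair? The mean share of their change in bond order that the two forming bonds have made at the transition state of path 2, 26%, and that at the transition state of path 1, 27%, are about the same. Where does that place the saddle points along their paths? The transition state is early in both paths. How evenly do the two new bonds grow on each path? The synchronicity at the transition state of path 1, 0.91, is larger than that at the transition state of path 2, 0.77.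

A final look at the two barriers, with the method behind the geometries: the barrier in electronic energy above the separated molecules at B3LYP-D3(BJ)/def2-SVP in the gas phase on path 2, 24.8 kcal/mol, and that on path 1, 25.7 kcal/mol, are about the same.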